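`c1csc(/[CH:4]=[CH:2]/[CH:8]=[CH2:5])c1.N#C/[CH:1]=[CH:3]/C#N>>N#C[C@@H:1]1[CH2:5][CH:8]=[CH:2][C@@H:4](c2cccs2)[C@H:3]1C#N`

`C/[CH:4]=[CH:2]/[CH:8]=[CH2:5].N#C/[CH:1]=[CH:3]/C#N>>C[C@H:4]1[CH:2]=[CH:8][CH2:5][C@H:1](C#N)[C@H:3]1C#N`

One class holds both reactions shown: taken from left to right as drawn, either one is a Diels-Alder reaction.

One change between the two drawings: the group on C4 is a 2-thienyl group in the 2-thienyl member and a methyl group in the methyl member.

Left-hand side, in each member: two molecules. One is an open chain of four carbons in the order C5, C8, C2, C4, with double bonds C5-C8 and C2-C4 joined through the single bond C8-C2. C5 is a methylene end, and C4 is the end that carries the group. The other molecule is the same in both members: an alkene with its double bond C1-C3, one cyano group on C1 and one on C3.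

Right-hand side, in each member: one molecule, a ring of six carbons running C1, C5, C8, C2, C4, C3. It has two new bonds that the left-hand side lacks, C5-C1 and C4-C3. No atom pair loses its bond altogether. C5-C8, C2-C4 and C1-C3 each drop to a single bond, and C8-C2 rises to a double bond.

The group stands on C4 on both sides, so it sits directly on an atom whose bonds change. On the left, C4 is double-bonded to C2. On the right, C4 is a ring carbon, singly bonded to C2 and tied to C3 through the new bond.

Reactants and products keep the structures optimised at B3LYP-D3(BJ)/def2-SVP, at whichever level their energy is computed; both reaction energies are defined alike: the difference between the separate, relaxed molecules of the two sides, with the left-hand side subtracted; reaction energies are ranked with their signs, the more negative being the lower, and not ranked at 1.0 kcal/mol or less apart; gas phase and electronic energy are common to the four reaction energies.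

The reaction energies at M06-2X/def2-TZVP are -40.0 kcal/mol (the 2-thienyl member) and -46.1 kcal/mol (the methyl member); the methyl member's reaction energy is the lower of the two, by 6.1 kcal/mol.

The 2-thienyl member's reaction energy at ωB97M-V/def2-TZVP amounts to -43.8 kcal/mol, the methyl member's to -48.3 kcal/mol; the two differ by 4.5 kcal/mol, with the methyl member the lower.

The difference, the methyl member's reaction energy less the 2-thienyl member's, is what a formal exchange would cost or give: the methyl member's reaction forwards together with the 2-thienyl member's backwards.

The step from M06-2X/def2-TZVP to ωB97M-V/def2-TZVP changes the reaction energy of the 2-thienyl member by -3.8 kcal/mol and that of the methyl member by -2.2 kcal/mol; the difference was -6.1 kcal/mol and becomes -4.5 kcal/mol: a change of 1.6 kcal/mol.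

Within the class (3,579 counted pairs from 3,823 reactions), the median shift of a reaction energy is 2.6 kcal/mol in size, the median change of a difference 0.2 kcal/mol; eight in ten differences change by 0.4 kcal/mol or less; for the 2,149 pairs that can be ranked at M06-2X/def2-TZVP, the ranking at ωB97M-V/def2-TZVP is the same in 2,058, reversed in none and too close to call in 91; this pair is part of that count.

Given a further pair from this class, no correction is applied: the difference at M06-2X/def2-TZVP is taken over at ωB97M-V/def2-TZVP, and eight times out of ten that misses by 0.4 kcal/mol or less; of the 2,149 ranked pairs the ranking survives in 2,058; the 0.2 kcal/mol of a difference compares with 2.6 kcal/mol for a reaction energy on its own: at least double; the accuracy of either level is not what these counts test.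

The rule, applied to this pair, misses by 1.6 kcal/mol, outside the 0.4 kcal/mol allowed; the ranking is the same both times: the methyl member lies lower at M06-2X/def2-TZVP and at ωB97M-V/def2-TZVP.

How often such an estimate holds was counted on some computed cases of the class; for further cases it may hold less often.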